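How does `c1ccc(-c2ccccc2[C:1]2=[CH:8][C:2](=[O:10])[C:3](=[O:7])[O:9]2)cc1>>c1ccc(-c2ccccc2[C:1]([CH:8]=[C:2]=[O:10])=[O:9])cc1.[C-:3]#[O+:7]` run, and how high is its barrier?

Start with the bonds that have to break: O9-C3 breaks and C3-C2 breaks. Both sit at C3, so C3 leaves the ring with O7 as its one remaining partner. No new bond forms between atoms that were apart; everything else that changes lies between atoms already joined.

Let us read the reactant, `[O:10]=[C:2]1[CH:8]=[C:1](c2ccccc2-c2ccccc2)[O:9][C:3]1=[O:7]`, slowly. It is a five-membered ring of C1, C8, C2, C3 and O9. C1 carries a benzene ring that bears a phenyl group on the neighbouring carbon, C8 carries the one ring hydrogen, C2 carries O10 and C3 carries O7, so the ring holds two adjacent carbonyl groups. O9 links C3 to C1, so C3, O7 and O9 form a cyclic ester. C1 and C8 share the ring's carbon-carbon double bond.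

Now go to the two fragments. The small one is `[C-:3]#[O+:7]`, carbon monoxide, and there C3-O7 rises to a triple bond. The large one is `[O:10]=[C:2]=[CH:8][C:1](=[O:9])c1ccccc1-c1ccccc1`, an open chain. O9 stays on C1, where O9-C1 rises to a double bond, and C1 becomes a ketone carbon. C8-C1 drops to a single bond. C2-C8 rises to a double bond, and C2, still holding O10, becomes the middle carbon of a ketene. Count the bonds at each carbon of the chain and every valence comes out right, with the one hydrogen still on C8.

So one ring has become two molecules, and the path between them passes over one saddle point. How much energy does that crossing take?

Each number in a solvent rests on single points at the gas-phase geometries, in electronic energy at B3LYP-D3(BJ)/def2-SVP, and is set against the gas phase; the barrier is counted from the minimum at the reactant end of the path; up to 0.5 kcal/mol counts as about the same. The calculation gives a barrier of 28.6 kcal/mol in the gas phase. For acetonitrile, the conductor-like model raises the barrier by 3.0 kcal/mol; SMD raises it by 4.0 kcal/mol. For toluene, the conductor-like model raises the barrier by 1.6 kcal/mol; SMD raises it by 2.7 kcal/mol. Of the two solvents in the conductor-like model, acetonitrile gives the higher barrier, by 1.4 kcal/mol. The charges are IAO charges. The labelled atoms are the ring carbons C1, C8, C2 and C3, the ring oxygen O9 and the carbonyl oxygens O7 and O10, and the bonds that change at them are O9-C3 and C3-C2, which break, and O9-C1, C3-O7, C2-C8, C8-C1 and O10-C2, whose bond orders change. At the transition state the labelled atoms bear about as much charge, signs aside, as at the reactant end of the path. Take 100 steps computed alike whose labelled atoms bear about as much charge, signs aside, at the transition state: acetonitrile in the conductor-like model lowers the barrier in 46 of them, leaves it about the same in 36 and raises it in 18; this step is among the 18 with the higher barrier; in SMD acetonitrile raises this step's barrier.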